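Start with the drawing: `O=[S:4]1CCC1.C1CCC([C:5](=[O:8])[O:1][OH:2])C1>>O=[S:4]1(=[O:2])CCC1.C1CCC([C:5]([OH:8])=[O:1])C1`. S4 sits in a four-membered ring, flanked by two ring methylene carbons, and already carries one oxygen. In the other molecule, C5 is bonded to a five-membered carbon ring, to the carbonyl oxygen O8 and to O1. O1 is bonded to O2, which bears H2. Reading across the arrow: S4-O2 forms, O2-O1 breaks, O2-H2 breaks and H2-O8 forms. O2 ends up on S4, and H2 ends up on O8. At C5, O1-C5 rises to a double bond and C5-O8 drops to a single bond. The step drawn here, read from left to right, is an oxidation of a sulfoxide to a sulfone by a peracid. The barrier is computed for the neutral sulfoxide and the neutral peracid in the gas phase, so it gives no rate, and this step alone does not show how a sulfoxide compares with its sulfide.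

The saddle point and the minima on both sides were optimised at B3LYP-D3(BJ)/def2-SVP, and every other level here is a single point on those geometries. Open questions for these notes: how high is the barrier at each level, what is the reaction energy at each, and how far does each number sit from the one at the geometry's own level? The setting, unless another is named: electronic energy, B3LYP-D3(BJ)/def2-SVP, the gas phase, with a barrier measured from the separated molecules.

For reference, the calculation at the geometry's own level gives a barrier of 6.1 kcal/mol at B3LYP-D3(BJ)/def2-SVP in the gas phase, in electronic energy, above the separated molecules. The first single point yields a barrier of 10.1 kcal/mol at B3LYP/6-31G(d)//B3LYP-D3(BJ)/def2-SVP in the gas phase, in electronic energy, above the separated molecules. Next comes a barrier of 9.6 kcal/mol at PBE0-D3(BJ)/def2-SVP//B3LYP-D3(BJ)/def2-SVP in the gas phase, in electronic energy, above the separated molecules. The third single point has a barrier of 17.2 kcal/mol at ωB97X-D/def2-SVP//B3LYP-D3(BJ)/def2-SVP in the gas phase, in electronic energy, above the separated molecules. The last one computed comes to a barrier of 21.6 kcal/mol at M06-2X/6-311+G(d,p)//B3LYP-D3(BJ)/def2-SVP in the gas phase, in electronic energy, above the separated molecules.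

Now the reaction energies, levels in the same order. The reference here is a -50.2 kcal/mol reaction energy at B3LYP-D3(BJ)/def2-SVP in the gas phase, in electronic energy, between the separate, relaxed molecules of the two sides. The first single point yields a -51.3 kcal/mol reaction energy at B3LYP/6-31G(d)//B3LYP-D3(BJ)/def2-SVP in the gas phase, in electronic energy, between the separate, relaxed molecules of the two sides. Next comes a -54.1 kcal/mol reaction energy at PBE0-D3(BJ)/def2-SVP//B3LYP-D3(BJ)/def2-SVP in the gas phase, in electronic energy, between the separate, relaxed molecules of the two sides. The third single point has a -54.3 kcal/mol reaction energy at ωB97X-D/def2-SVP//B3LYP-D3(BJ)/def2-SVP in the gas phase, in electronic energy, between the separate, relaxed molecules of the two sides. The last one comes to a -53.7 kcal/mol reaction energy at M06-2X/6-311+G(d,p)//B3LYP-D3(BJ)/def2-SVP in the gas phase, in electronic energy, between the separate, relaxed molecules of the two sides.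

Back to the barrier: how far does each single point sit from the reference number? Going from B3LYP-D3(BJ)/def2-SVP to B3LYP/6-31G(d)//B3LYP-D3(BJ)/def2-SVP, in electronic energy in the gas phase, raises the barrier, counted from the separated molecules, by 4.0 kcal/mol. Next, going from B3LYP-D3(BJ)/def2-SVP to PBE0-D3(BJ)/def2-SVP//B3LYP-D3(BJ)/def2-SVP, in electronic energy in the gas phase, raises the barrier, counted from the separated molecules, by 3.5 kcal/mol. Then, going from B3LYP-D3(BJ)/def2-SVP to ωB97X-D/def2-SVP//B3LYP-D3(BJ)/def2-SVP, in electronic energy in the gas phase, raises the barrier, counted from the separated molecules, by 11.1 kcal/mol. Finally, going from B3LYP-D3(BJ)/def2-SVP to M06-2X/6-311+G(d,p)//B3LYP-D3(BJ)/def2-SVP, in electronic energy in the gas phase, raises the barrier, counted from the separated molecules, by 15.5 kcal/mol. Outside that comparison, ωB97M-V/def2-TZVP, which benchmarks usually find more accurate, gives this step a barrier of 18.9 kcal/mol on the same geometries. For steps of this kind ωB97M-V/def2-TZVP puts the reaction energy about 14 kcal/mol lower than M06-2X/6-311+G(d,p) does, which would make it about -68 kcal/mol for this step.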